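All right, on the board we have `C[C@@H](c1ccc(Br)cc1)[CH:9]=[O+:8][BH-:6](C)C>>C[C@@H](c1ccc(Br)cc1)[CH2:9][O:8][B:6](C)C`. Let us read the left side slowly. C9 carries one hydrogen, and the carbon next to it holds a methyl group and a para-bromophenyl ring. O8 stands between C9 and B6, double-bonded to C9 and with a formal positive charge. B6 has the formal negative charge and holds two methyl groups and H6. On the right, both O8 and B6 have lost their formal charges. As drawn, from left to right, this step is a hydride shift from boron to carbon in the Lewis adduct of a borane and a carbonyl compound. We can read the bond changes straight off the drawing: H6-C9 forms, B6-H6 breaks, and C9-O8 drops to a single bond.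

We need a convention before any energy: the level is B3LYP-D3(BJ)/def2-SVP in the gas phase and the energies are given in electronic energy, unless something else is named; a barrier is counted from the reactant at its lowest located minimum. The saddle point and the minima on both sides are optimised at B3LYP-D3(BJ)/def2-SVP in the gas phase, and every other level here is a single point on those geometries. So we have three questions. How high is the barrier at each level? How far apart do the two sides lie? And how far does each level stand from the geometry's own?

We start from the geometry's own level, with a barrier of 12.3 kcal/mol in electronic energy above the reactant at its lowest located minimum at B3LYP-D3(BJ)/def2-SVP in the gas phase. The first single point brings a barrier of 13.3 kcal/mol in electronic energy above the reactant at its lowest located minimum at B3LYP/6-31G(d)//B3LYP-D3(BJ)/def2-SVP in the gas phase. The same basis set with another functional brings a barrier of 12.1 kcal/mol in electronic energy above the reactant at its lowest located minimum at M06-2X/6-31G(d)//B3LYP-D3(BJ)/def2-SVP in the gas phase. Then come two levels that share a basis set. The first of them has a barrier of 10.5 kcal/mol in electronic energy above the reactant at its lowest located minimum at PBE0-D3(BJ)/def2-TZVP//B3LYP-D3(BJ)/def2-SVP in the gas phase. Its neighbour on the board has a barrier of 11.5 kcal/mol in electronic energy above the reactant at its lowest located minimum at ωB97M-V/def2-TZVP//B3LYP-D3(BJ)/def2-SVP in the gas phase. The last level shares its basis set with the geometry's own level, and we write down a barrier of 12.2 kcal/mol in electronic energy above the reactant at its lowest located minimum at ωB97X-D/def2-SVP//B3LYP-D3(BJ)/def2-SVP in the gas phase.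

Now the two sides of the step, in the same order. We begin with a reaction energy in electronic energy between the separate, relaxed molecules of the two sides at B3LYP-D3(BJ)/def2-SVP in the gas phase that comes to -47.1 kcal/mol. Beside it goes a reaction energy in electronic energy between the separate, relaxed molecules of the two sides at B3LYP/6-31G(d)//B3LYP-D3(BJ)/def2-SVP in the gas phase that comes to -43.4 kcal/mol. The next line on the board holds a reaction energy in electronic energy between the separate, relaxed molecules of the two sides at M06-2X/6-31G(d)//B3LYP-D3(BJ)/def2-SVP in the gas phase that comes to -49.9 kcal/mol. Under that we put a reaction energy in electronic energy between the separate, relaxed molecules of the two sides at PBE0-D3(BJ)/def2-TZVP//B3LYP-D3(BJ)/def2-SVP in the gas phase that comes to -47.2 kcal/mol. Then we add a reaction energy in electronic energy between the separate, relaxed molecules of the two sides at ωB97M-V/def2-TZVP//B3LYP-D3(BJ)/def2-SVP in the gas phase that comes to -47.7 kcal/mol. The column closes with a reaction energy in electronic energy between the separate, relaxed molecules of the two sides at ωB97X-D/def2-SVP//B3LYP-D3(BJ)/def2-SVP in the gas phase that comes to -49.7 kcal/mol.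

That leaves the third question, and we take the barrier level by level, in the same order once more. To begin, going from B3LYP-D3(BJ)/def2-SVP to B3LYP/6-31G(d)//B3LYP-D3(BJ)/def2-SVP, in electronic energy in the gas phase, moves the barrier, counted from the reactant at its lowest located minimum, by 0.9 kcal/mol, which counts as about the same. Next, going from B3LYP-D3(BJ)/def2-SVP to M06-2X/6-31G(d)//B3LYP-D3(BJ)/def2-SVP, in electronic energy in the gas phase, moves the barrier, counted from the reactant at its lowest located minimum, by 0.2 kcal/mol, which counts as about the same. For the pair that shares a basis set, going from B3LYP-D3(BJ)/def2-SVP to PBE0-D3(BJ)/def2-TZVP//B3LYP-D3(BJ)/def2-SVP, in electronic energy in the gas phase, lowers the barrier, counted from the reactant at its lowest located minimum, by 1.8 kcal/mol. Its partner is next: going from B3LYP-D3(BJ)/def2-SVP to ωB97M-V/def2-TZVP//B3LYP-D3(BJ)/def2-SVP, in electronic energy in the gas phase, moves the barrier, counted from the reactant at its lowest located minimum, by 0.9 kcal/mol, which counts as about the same. Finally, going from B3LYP-D3(BJ)/def2-SVP to ωB97X-D/def2-SVP//B3LYP-D3(BJ)/def2-SVP, in electronic energy in the gas phase, moves the barrier, counted from the reactant at its lowest located minimum, by 0.1 kcal/mol, which counts as about the same.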